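`CC[N:8]=[N+:9]=[N-:5].COC(=O)CC[C:4]#[CH:6]>>CC[n:8]1[n:9][n:5][c:4](CCC(=O)OC)[cH:6]1`

`CC[N:8]=[N+:9]=[N-:5].c1coc(C[C:4]#[CH:6])n1>>CC[n:8]1[n:9][n:5][c:4](Cc2ncco2)[cH:6]1`

The pair shown is made of two reactions of a single class: from left to right as drawn, a 1,3-dipolar cycloaddition of an azide to an alkyne each time.

One group is swapped between the two structures: the (methoxycarbonyl)methyl member carries a (methoxycarbonyl)methyl group, and the oxazol-2-yl member carries an oxazol-2-yl group in its place. Left-hand side, each member: ethyl azide, with the ethyl group on N8 and the nitrogen chain running N8, N9, N5, plus a terminal alkyne, where C6 bears the hydrogen and C4 bears the side chain. Formal charges stand on the azide, plus on N9 and minus on N5. Right-hand side, each member: one neutral molecule, a five-membered triazole ring running N8, N9, N5, C4, C6. Two bonds form, the same two in both members: N8-C6 and N5-C4. No atom leaves, and what is gone is the drawn bonding of the starting pieces: C6-C4 is a triple bond on the left and a ring bond on the right, and N8-N9 and N9-N5 are the azide's cumulated pair on the left and ring bonds on the right. The swapped group sits further off, on each side: it stands on a methylene, and that methylene is bonded to C4, the alkyne carbon on the left and a ring carbon on the right.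

Right-hand side less left-hand side, taken between the separate, relaxed molecules of the two sides: that is either member's reaction energy; reactants and products keep their gas-phase structures, and the solvent model is applied to these in a single-point calculation; lower means more negative or less positive, and a lower member is named only where the two differ by more than 1.0 kcal/mol; the reaction energies compared are electronic ones, from the single level B3LYP-D3(BJ)/def2-SVP.

In the gas phase, -77.2 kcal/mol is computed as the reaction energy of the (methoxycarbonyl)methyl member, -78.5 kcal/mol as that of the oxazol-2-yl member; the two differ by 1.3 kcal/mol, with the oxazol-2-yl member the lower.

The (methoxycarbonyl)methyl member has a reaction energy of -78.0 kcal/mol in a conductor-like polarizable continuum model of acetonitrile, the oxazol-2-yl member one of -78.5 kcal/mol, 0.5 kcal/mol from each other: no lower member is named.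

On paper, the oxazol-2-yl member's reaction forwards and the (methoxycarbonyl)methyl member's backwards add up to an exchange, whose energy is the oxazol-2-yl member's reaction energy less the (methoxycarbonyl)methyl member's.

From the gas phase to the conductor-like model of acetonitrile, -0.8 kcal/mol is the shift of the (methoxycarbonyl)methyl member's reaction energy and 0.0 kcal/mol that of the oxazol-2-yl member's; that takes the difference from -1.3 kcal/mol to -0.5 kcal/mol: a change of 0.8 kcal/mol.

For 420 pairs from 327 reactions of the class, by size, reaction energies shift by 1.2 kcal/mol in the median and differences change by 0.4 kcal/mol; eight in ten differences change by no more than 1.0 kcal/mol; ranking is possible in the gas phase for 264 pairs: in the conductor-like model of acetonitrile the ranking comes out the same in 215, opposite in 1, too close to call in 48; this pair was itself counted.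

For one more pair from the class, take the difference in the conductor-like model of acetonitrile to be its value in the gas phase: within 1.0 kcal/mol of that value eight times out of ten; of the 264 ranked pairs the ranking survives in 215; for a single reaction energy the median shift is 1.2 kcal/mol, two times the difference's 0.4 kcal/mol or more; the counts compare one setting with the other and give no verdict on the continuum model.

For this pair the rule is off by 0.8 kcal/mol, a miss within the 1.0 kcal/mol that covers eight pairs in ten; the ranking that can be given in the gas phase, with the oxazol-2-yl member lower, is too close to call in the conductor-like model of acetonitrile.

How often such an estimate holds was counted on some computed cases of the class; for further cases it may hold less often.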